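`C1COC(/[C:7](=[CH:8]/[CH:4]=[CH2:6])[CH:9]=[CH2:3])O1>>C1COC([C:7]2=[CH:9][CH2:3][CH2:6][CH:4]=[CH:8]2)O1`

`CC(=O)c1ccc(/[C:7](=[CH:8]/[CH:4]=[CH2:6])[CH:9]=[CH2:3])cc1>>CC(=O)c1ccc([C:7]2=[CH:9][CH2:3][CH2:6][CH:4]=[CH:8]2)cc1`

Read from left to right, both reactions drawn here are of one class: each is a 6 pi electrocyclic ring closure.

In the 1,3-dioxolan-2-yl member and the 4-acetylphenyl member alike, the reacting atoms are the same six carbons, linked in the chain C3, C9, C7, C8, C4, C6. Each reactant is a conjugated triene along this chain, with double bonds at C9-C3, C8-C7 and C6-C4, and with C3 and C6 as its two methylene ends. One bond forms, C6-C3, joining those ends, and no bond breaks. In the same step C9-C3, C8-C7 and C6-C4 each drops to a single bond, while C7-C9 and C4-C8 each rises to a double bond.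

The one group that is changed stands on C7, an inner carbon of the chain. C7 is neither end of the new bond: it stands two bonds from C3 through C9, and three bonds from C6 through C8 and C4. In the 1,3-dioxolan-2-yl member the group is a saturated five-membered ring with two oxygen atoms, attached through the carbon between them. In the 4-acetylphenyl member it is a benzene ring attached at one carbon, with an acetyl group on the ring carbon opposite. Each product is a cyclohexadiene, a ring of six carbons with two conjugated double bonds. In both products the group remains on C7, and C3 and C6 are now the two ring methylene carbons.

No lower barrier is named where the two lie within 1.0 kcal/mol; both media use one set of geometries, optimised in the gas phase; the barriers are given in electronic energy, all of them at B3LYP-D3(BJ)/def2-SVP; both members' barriers are counted from the reactant at its lowest located minimum.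

For the 1,3-dioxolan-2-yl member the barrier in the gas phase is 27.8 kcal/mol, for the 4-acetylphenyl member it is 26.6 kcal/mol; the gap is 1.2 kcal/mol, and the lower barrier is the 4-acetylphenyl member's.

The barriers in a conductor-like polarizable continuum model of toluene are 27.7 kcal/mol for the 1,3-dioxolan-2-yl member and 26.6 kcal/mol for the 4-acetylphenyl member; the 4-acetylphenyl member's is the lower by 1.1 kcal/mol.

The barriers move by -0.1 kcal/mol for the 1,3-dioxolan-2-yl member and by 0.0 kcal/mol for the 4-acetylphenyl member between the gas phase and the conductor-like model of toluene; taken as the 4-acetylphenyl member's barrier less the 1,3-dioxolan-2-yl member's, the gap is -1.2 kcal/mol in the gas phase and -1.1 kcal/mol in the conductor-like model of toluene, a move of 0.1 kcal/mol.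

With 146 pairs of 97 reactions of this class counted, a single barrier moves by a median of 0.1 kcal/mol, the gap of a pair by a median of 0.1 kcal/mol, signs left aside; eight of ten gaps stay within 0.2 kcal/mol; 92 of the pairs have a gap that is called in the gas phase: in the conductor-like model of toluene the order is kept in 87 of these, turned round in none and too close to call in 5; this pair is among those counted.

For a further pair of this class, the gap in the conductor-like model of toluene is usually found within 0.2 kcal/mol of the gap in the gas phase; a single barrier moves no further here than a gap: 0.1 kcal/mol in the median against 0.1 kcal/mol; the 0.2 kcal/mol comes from the spread of the gaps' moves and says nothing of the error of the continuum model.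

This pair's gap moves by 0.1 kcal/mol, within the allowance of 0.2 kcal/mol; the order of the two holds, with the 4-acetylphenyl member the lower in the gas phase as in the conductor-like model of toluene.

How often such an estimate holds was counted on some computed cases of the class; for further cases it may hold less often.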